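`CN[CH:2]=[O:7].C[CH2:1][NH:5][NH2:8]`

Six reacting atoms make up the ring at the saddle point of this step, C1, C2, O7, H8, N8 and N5, and the reaction that passes through it is `CN[CH:2]=[O:7].C[CH2:1][NH:5][NH2:8]>>CN[CH:2]([OH:7])[CH2:1]C.[H]/[N:8]=[N:5]/[H]`. What can be read off the structures alone? Two bonds form, C1-C2 and H8-O7, and two break, C1-N5 and N8-H8. C2-O7 drops to a single bond and N5-N8 rises to a double bond. The ethyl group thus passes from N5 to C2, H8 passes from N8 to O7, and the two nitrogens leave as `[H]/N=N/[H]`.

Where was this saddle point located? It and the minima on both sides were optimised at B3LYP-D3(BJ)/def2-SVP, in the gas phase, and every other level below is a single point on those geometries. A barrier is always a barrier at some level, so three things have to be known. How high is it at each level? What separates the two sides at each? And how large is each shift against the level of the geometry?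

What follows is electronic energy at B3LYP-D3(BJ)/def2-SVP in the gas phase wherever nothing else is named, with each barrier counted from the separated molecules. The level of the geometry comes first, and there the calculation gives a 72.3 kcal/mol barrier in electronic energy above the separated molecules at B3LYP-D3(BJ)/def2-SVP in the gas phase. Is that figure tied to its level? A single point at the next level brings an 86.1 kcal/mol barrier in electronic energy above the separated molecules at M06-2X/def2-TZVP//B3LYP-D3(BJ)/def2-SVP in the gas phase. The remaining single point brings an 85.3 kcal/mol barrier in electronic energy above the separated molecules at ωB97M-V/def2-TZVP//B3LYP-D3(BJ)/def2-SVP in the gas phase.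

Now the two ends of the reaction. What lies between the separated reactants and the separated products? The level of the geometry has a reaction energy of 24.1 kcal/mol in electronic energy between the separate, relaxed molecules of the two sides at B3LYP-D3(BJ)/def2-SVP in the gas phase. The next level has a reaction energy of 20.7 kcal/mol in electronic energy between the separate, relaxed molecules of the two sides at M06-2X/def2-TZVP//B3LYP-D3(BJ)/def2-SVP in the gas phase. The remaining one has a reaction energy of 19.8 kcal/mol in electronic energy between the separate, relaxed molecules of the two sides at ωB97M-V/def2-TZVP//B3LYP-D3(BJ)/def2-SVP in the gas phase.

How large, then, is each shift in the barrier? Taking the levels in the same order, going from B3LYP-D3(BJ)/def2-SVP to M06-2X/def2-TZVP//B3LYP-D3(BJ)/def2-SVP, in electronic energy in the gas phase, raises the barrier, counted from the separated molecules, by 13.8 kcal/mol. For the remaining level, going from B3LYP-D3(BJ)/def2-SVP to ωB97M-V/def2-TZVP//B3LYP-D3(BJ)/def2-SVP, in electronic energy in the gas phase, raises the barrier, counted from the separated molecules, by 13.0 kcal/mol.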